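`[H]/N=[C:2](/C)[N:3](C)N/[CH:1]=[CH:6]/N`

The bonds at stake, by label, are C2-C6, N3-C1, N3-C2 and C1-C6, in `[H]/N=[C:2](/C)[N:3](C)N/[CH:1]=[CH:6]/N>>[H]/N=[C:2](/C)[CH:6](N)[CH:1]1N[N:3]1C`. A carbon-carbon bond forms, a carbon-nitrogen bond forms, a carbon-nitrogen bond breaks and a carbon-carbon double bond becomes a single bond: this step and the other members of its class, steps that start from one molecule, taken from two public data sets and computed anew, share this pattern of bonds. In the steps of one class the same bonds change and the same ones share an atom; the members have at most 10 non-hydrogen atoms. The reactant is an open chain. C2 is an amidine carbon: it carries a methyl group, a double bond to an imine nitrogen with its hydrogen, and a single bond to N3. N3 carries a methyl group of its own and a single bond to an unlabelled nitrogen, which bears one hydrogen and links on to C1. C1 and C6 are the two carbons of a double bond, each with one hydrogen, and C6 also bears an amino group. N3-C2 breaks, C2-C6 forms and N3-C1 forms in the same step, and C1-C6 drops to a single bond. The product's new ring is three-membered, made of C1, N3 and the unlabelled nitrogen, and C1 bears C6 and one hydrogen outside it. C6 now bears C2 beside its amino group and hydrogen. Both barriers are electronic energies in the gas phase, counted from the minimum at the reactant end of the path, on geometries from B3LYP-D3(BJ)/def2-SVP. The barrier of this step: 81.7 kcal/mol at M06-2X/def2-TZVP; 81.5 kcal/mol at ωB97M-V/def2-TZVP; the move, -0.2 kcal/mol. The class's own record, 182 steps computed alike: a median move of -1.1 kcal/mol, eight of ten from -2.2 kcal/mol to -0.2 kcal/mol: this step lies at the upper edge of that span. What to allow for on a next step of this class computed alike: 1.1 kcal/mol around the barrier at M06-2X/def2-TZVP with the class's median added, as in eight of ten or more of these steps. Left as it stands, this step's 81.7 kcal/mol at M06-2X/def2-TZVP lies 0.2 kcal/mol from its barrier at ωB97M-V/def2-TZVP; once the median is added the distance is 0.9 kcal/mol (the sum: 80.6 kcal/mol): within the allowance; here the barrier at M06-2X/def2-TZVP taken as it is lies nearer than the sum. This step belongs to the 182 steps counted.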